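`CC(C)O[C:8](=[O:7])[CH:3]=[C:1]=[O:10].CC(C)[CH:9]=[O:5]>>CC(C)O[C:8]1=[CH:3][C:1](=[O:10])[O:5][C@H:9](C(C)C)[O:7]1`

`CC(C)O[C:8](=[O:7])[CH:3]=[C:1]=[O:10].[CH2:9]=[O:5]>>CC(C)O[C:8]1=[CH:3][C:1](=[O:10])[O:5][CH2:9][O:7]1`

Read from left to right, both reactions drawn here are of one class: each is a [4+2] cycloaddition of an alpha-oxoketene with a carbonyl compound to a 1,3-dioxin-4-one.

The single change between the two structures is the group on C9: an isopropyl group in the isopropyl member, a hydrogen in the hydrogen member. The carbonyl partner is therefore isobutyraldehyde in the isopropyl member and formaldehyde in the hydrogen member, with C9 double-bonded to O5 in each. The partner common to both members is the alpha-oxoketene. In this molecule, C1 is double-bonded to O10 and to C3, C3 carries one hydrogen and is bonded to C8, and C8 is the carbonyl carbon of an isopropyl ester, with O7 as its carbonyl oxygen. Two bonds form in each reaction: O7-C9 and C1-O5. C9 gains a bond, so the changed group stands directly on a reacting atom. No connection between atoms is lost. O7-C8 drops to a single bond, C9-O5 drops to a single bond, C3-C1 drops to a single bond, and C8-C3 rises to a double bond. Each product is a six-membered ring of four carbons and two oxygens. In this ring, C9 stands between O5 and O7, C1 bears the carbonyl oxygen O10, and C8 bears the isopropoxy group. C9 carries an isopropyl group and a hydrogen in the isopropyl member's product, and two hydrogens in the hydrogen member's product.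

Either member's barrier starts from the separated molecules; no structure is optimised anew for either level: the geometries are those of B3LYP-D3(BJ)/def2-SVP; the kind of energy and the medium stay the same throughout: electronic energy, in the gas phase; two barriers that lie 1.0 kcal/mol or less apart count as too close to call.

At M06-2X/def2-TZVP the barrier is 4.7 kcal/mol for the isopropyl member and 6.0 kcal/mol for the hydrogen member; between the two lies a gap of 1.3 kcal/mol, the isopropyl member being the lower.

At ωB97M-V/def2-TZVP, the isopropyl member has a barrier of 3.1 kcal/mol and the hydrogen member one of 4.8 kcal/mol; the gap is 1.7 kcal/mol, and the lower barrier is the isopropyl member's.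

From M06-2X/def2-TZVP to ωB97M-V/def2-TZVP the isopropyl member's barrier moves by -1.6 kcal/mol and the hydrogen member's by -1.2 kcal/mol; taken as the hydrogen member's barrier less the isopropyl member's, the gap is +1.3 kcal/mol at M06-2X/def2-TZVP and +1.7 kcal/mol at ωB97M-V/def2-TZVP, a move of 0.4 kcal/mol.

Over 628 counted pairs, made of 377 reactions of this class, barriers move by 1.3 kcal/mol in the median, gaps by 0.3 kcal/mol, each taken without its sign; in eight of ten pairs the gap moves by 0.6 kcal/mol at most; counted over the 302 pairs whose gap is called at M06-2X/def2-TZVP: the same order at ωB97M-V/def2-TZVP in 245, the other order in none, too close to call in 57; this pair is one of those counted.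

Turning to a further pair of the class, carry the gap over from M06-2X/def2-TZVP to ωB97M-V/def2-TZVP unchanged and allow 0.6 kcal/mol, which covers eight cases of ten; a barrier by itself moves by 1.3 kcal/mol in the median, at least twice as far as a gap (0.3 kcal/mol); how true either level is lies outside these numbers.

Here the gap moves by 0.4 kcal/mol, which is within the allowance of 0.6 kcal/mol; the isopropyl member has the lower barrier at M06-2X/def2-TZVP and at ωB97M-V/def2-TZVP alike: the order holds.

How often such an estimate holds was counted on some computed cases of the class; for further cases it may hold less often.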